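Picture yourself handed two drawings and nothing else. The forecaster thought at once of a four-atom ring closure between two double bonds. It reasoned that two partners with only two reacting atoms each could not line up comfortably, and it expected a costly climb on that ground. The forecaster judged that the donor groups would relieve that cost only in part.

Let us look at the drawings ourselves. The reactants are `[H]/[N:8]=[C:2](\C)N` and `N/[CH:3]=[CH:4]\O`, and the product is the four-membered ring `C[C@@:2]1(N)[NH:8][C@@H:4](O)[C@H:3]1N`. Between reactant and product pictures, C2-C3 forms and N8-C4 forms. C4-C3 drops to a single bond, and C2-N8 drops to a single bond as well. No bond to hydrogen changes.

Which new bond did the forecaster think would be tighter at the saddle point? The forecaster reasoned that the amino group on C2 should push electron density toward N8, and that C2 would stay the one mildly electrophilic site. It thought that C3 would be a reasonable nucleophilic partner for C2. The forecaster therefore expected the carbon-carbon contact to be the closer of the two. It reasoned that the nitrogen-carbon contact would join two centres both rich in electrons, and it guessed a wider gap there. The forecaster pictured both double bonds as substantially disturbed and neither new bond as close to its final length, so it expected a central transition state.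

Now to the calculation. For the geometry, the calculation gives C2-C3 at 2.29 Å and N8-C4 at 1.90 Å at the transition state. A word on terms before we go on: the bond orders are of Wiberg's kind, in the IAO basis and the charges are IAO charges, at B3LYP-D3(BJ)/def2-SVP on the data set's geometries. The calculation then gives C2-C3 with a bond order of 0.26 at the transition state and N8-C4 with a bond order of 0.47. The two old double bonds appear as C4-C3 with a bond order of 1.12 and C2-N8 with a bond order of 1.26. On how far each new bond has come: C2-C3 has made 27% of its change in bond order, and N8-C4 has made 47% of its change in bond order. You can also look at both at once: on average the two forming bonds stand at 37% of their change in bond order.

How high is the climb? You need the convention before any energy: energies are given in electronic energy at B3LYP-D3/TZVP in the gas phase, unless something else is named, and a barrier is counted from the separate reactants, each as the data set optimised it on its own. The energies are the RGD1 data set's own, at B3LYP-D3/TZVP; the set assigned the saddle point to this reaction with a trained classifier and reports no path followed from it at a DFT level; bond orders and charges are ours, at B3LYP-D3(BJ)/def2-SVP on the data set's geometries. With that in place, the calculation gives a 53.7 kcal/mol barrier in electronic energy at B3LYP-D3/TZVP in the gas phase (above the separate reactants, each as the data set optimised it on its own). For the two sides of the reaction, the calculation gives a reaction energy of -2.5 kcal/mol in electronic energy at B3LYP-D3/TZVP in the gas phase (between the molecules of the two sides, each as the data set optimised it on its own). For the way back out of the ring, the calculation gives a reverse barrier of 56.2 kcal/mol in electronic energy at B3LYP-D3/TZVP in the gas phase (above the product as the data set optimised it on its own).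

Now take the guesses one at a time. On the carbon-carbon distance: the blind forecast of 2.10 Å for C2-C3 at the transition state came out 0.19 Å too short. On the nitrogen-carbon distance: the forecast of 2.35 Å for N8-C4 came out 0.45 Å too long. On where the saddle point stands: the blind forecast that the transition state would be central does not hold: the saddle point is early. And on the height of the climb: the blind forecast of 38.0 kcal/mol for the barrier in electronic energy at B3LYP-D3/TZVP in the gas phase (above the separate reactants, each as the data set optimised it on its own) came out 15.7 kcal/mol too low.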